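Question: which bonds change in each of the two reactions drawn next, where are the two alike and where do they part, and what does the calculation find for each?

The first reaction is `[H]/[N:1]=[C:7](N)/[CH:3]=[C:9](/C#C)[NH2:8]>>[H]/[N:8]=[C:9](\C#C)[CH:3]=[C:7](N)[NH2:1]`. Five of its atoms are labelled. N1 is an imine nitrogen: it carries one hydrogen and is drawn with a double bond to C7. C7 is the carbon of an amidine unit, bonded to N1, to an unlabelled amino group and to C3. C3 is a chain carbon with one hydrogen, and it is drawn with a double bond to C9. C9 bears two groups, an ethynyl group and the amino nitrogen N8. N8 carries two hydrogens, and one of them is H8, the hydrogen that changes place.

The second reaction is `C=[C-:12][C@H](C=O)[C:5]#[NH+]>>[H]/N=[C:5]1\C(C=O)[C:12]1=C`. Two of its atoms are labelled, both carbons. C12 is a vinylic carbon with a formal negative charge: it is drawn with a double bond to a terminal methylene group and with a single bond to the central carbon of the molecule. C5 is the carbon of a protonated cyano group: it is drawn with a triple bond to a nitrogen that carries one hydrogen and a formal positive charge, and it too is bonded to the central carbon. The central carbon is unlabelled, has one hydrogen and bears a formyl group. The molecule carries one negative and one positive formal charge and is neutral overall.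

Now the changes in the open chain with its three nitrogens. N8-H8 breaks and N1-H8 forms: H8 passes from the amino nitrogen on C9 to the imine nitrogen on C7. The drawn double bonds shift along the chain in the same step. C9-N8 rises to a double bond, C9-C3 drops to a single bond, and C7-N1 drops to a single bond. In the product the carbon-carbon double bond is drawn on the other side of C3, toward C7. The product is `[H]/[N:8]=[C:9](\C#C)[CH:3]=[C:7](N)[NH2:1]`. N8 is now the imine nitrogen, with one hydrogen, beside the ethynyl group on C9. C7 now carries two amino groups, the unlabelled one and the one made of N1 and H8. The ethynyl group and the hydrogen on C3 stand where they stood. The imine has changed ends of the chain, no atom has left, and the product is an isomer of the reactant.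

Next the changes in the charged molecule. C5-C12 forms, and no bond breaks. Both carbons were already bonded to the central carbon. The new bond closes a ring of three carbon atoms. The product is `[H]/N=[C:5]1\C(C=O)[C:12]1=C`. In it C5 is drawn with a double bond to the nitrogen, which keeps its hydrogen, and C12 keeps its double bond to the methylene group. Both double bonds are exocyclic. The formyl group remains on the ring carbon that was the central carbon. The two formal charges of the reactant are gone from the drawing, and here too the product is an isomer of the reactant.

The two reactions are alike in several points of the drawings. Each reactant is one open-chain molecule, each product is one molecule of the same composition, and each product contains an imine nitrogen with one hydrogen. They part in many other points. The first reactant has three nitrogens, an ethynyl group and no formal charge; the second has one nitrogen, one oxygen and two formal charges. The first product is again an open chain; the second is a ring. In the first reaction one bond forms and one breaks, both of them bonds to the same hydrogen; in the second one bond forms, between two carbons, and none breaks. Read off the drawings, one or more of the bonds that form or break in the first reaction end at a hydrogen atom, in the second reaction none does; both start from one molecule and end as one.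

Each barrier is counted from the minimum at the reactant end of the path; all stand at ωB97M-V/def2-TZVP on geometries from B3LYP-D3(BJ)/def2-SVP in the gas phase. Temperature 298.15 K; zero-point and thermal terms from a frequency calculation at B3LYP-D3(BJ)/def2-SVP. For the first reaction, in kcal/mol: 8.4 in electronic energy, 5.9 with zero-point energy, 5.4 as an enthalpy, 6.4 as a free energy (harmonic, 1 atm), 6.3 as a free energy (low modes after Grimme, 1 M). From electronic energy to free energy, the second reaction's barrier in kcal/mol reads 5.4 (electronic energy), 5.9 (zero-point energy added), 5.6 (enthalpy), 5.8 (free energy, harmonic, 1 atm), 6.0 (free energy, low modes after Grimme, 1 M). A move of the standard state from 1 atm to 1 M changes neither free-energy barrier: one species goes in and one saddle point comes out in each reaction. Apart from the standard state, the last step moves the first reaction's barrier by -0.1 and the second's by +0.2 kcal/mol: the low modes' treatment after Grimme.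

The first reaction passes H8 from one nitrogen to another inside one molecule, and among the 276 reactions from one molecule, where a hydrogen goes from nitrogen to nitrogen, the zero-point step has a median of -3.5 and its first and last tenth at -4.4 and -2.5 kcal/mol: the first reaction's, -2.5 kcal/mol, lies just at the last of these two tenths. Ring closure between two carbons leaves every hydrogen on its atom, and among the 5,257 reactions from one molecule with no hydrogen among the atoms whose bonds form or break the zero-point step has a median of -1.9 and its first and last tenth at -3.3 and -0.8 kcal/mol: the second reaction's, +0.5 kcal/mol, lies above the last. For the hydrogen shift and the ring closure side by side, in the calculation zero-point energy shifts the first reaction's barrier by -2.5 and the second reaction's by +0.5 kcal/mol; 3.0 kcal/mol lies between the two steps, and the lower one is the first reaction's. Counted off the drawings, the open-chain reactant has seven bonds to hydrogen and the charged reactant five, and N8-H8 is the one among them that breaks; the first reaction has seven modes above 2,500 cm-1 in the reactant and six at the saddle point; the second has five and five; in both the first count equals the number of bonds to hydrogen atoms; in the first reaction one bond to hydrogen breaks, N8-H8, and one such mode is missing at the saddle point; in the second reaction none breaks and none is missing. Divided into two parts by the calculation, the first reaction's zero-point step has -4.6 from the modes above 2,500 cm-1 and +2.1 kcal/mol from all other modes together, the second's 0.0 and +0.5 kcal/mol: the part of the modes above 2,500 cm-1 is the lower in the first reaction, by 4.6 kcal/mol. Here a hydrogen shift stands beside a ring closure between carbons, and as in 79 of 100 pairs of this kind, the reaction with a hydrogen among the atoms whose bonds form or break has the lower zero-point step. The modes above 2,500 cm-1 are the stretches of the bonds to hydrogen; in the first reaction the hydrogen whose bond breaks has no such stretch at the saddle point, and that stretch's zero-point energy comes off the barrier. Back to the open chain and the ring closure as wholes: in electronic energy the first reaction's barrier is the higher by 3.0 kcal/mol; in free energy (low modes after Grimme, 1 M) the two lie within 1.0 kcal/mol of each other: the gap has closed to within that mark.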